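`CN(C)C(=O)[N-:4]/[N+:3](C)=[N:7]/C.FC(F)(F)[C:2]#[CH:9]`

Notes to self on this step. The ring to keep in view has five reacting atoms: N4, N3 and N7 on the azimine, C2 and C9 on the alkyne. The step as drawn is `CN(C)C(=O)[N-:4]/[N+:3](C)=[N:7]/C.FC(F)(F)[C:2]#[CH:9]>>CN(C)C(=O)[N:4]1[N:3](C)[N:7](C)[C:2](C(F)(F)F)=[CH:9]1`. The step drawn here, read from left to right, is a 1,3-dipolar cycloaddition of an azimine to an alkyne.

Reading the left side: N4 carries the dimethylcarbamoyl group and the formal negative charge. N3 carries a methyl group and the formal positive charge. N7 carries the other methyl group and is double-bonded to N3. On the alkyne, C2 carries the trifluoromethyl group, C9 carries the hydrogen, and a triple bond joins them.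

What the drawing demands: two bonds form, N7-C2 and N4-C9. N7-N3 drops to a single bond, and C2-C9 drops to a double bond. Nothing is drawn as breaking. None of the substituents is touched: the carbonyl group stays on N4, the methyl groups stay on N3 and N7, and C9 keeps its hydrogen. The product as drawn is a five-membered ring with three nitrogens in a row, one carbon-carbon double bond and no formal charges.

Open questions. Where along the path does the transition state lie, and how high is it? Is there an intermediate on the way, or one saddle point only? How far along the stretch of bond change does each new bond reach its midpoint?

Two conventions for these notes. What follows is electronic energy at B3LYP-D3(BJ)/def2-SVP in the gas phase wherever nothing else is named, with each barrier counted from the complex of the two partners. The bond orders are of Wiberg's kind, in the IAO basis and the charges are IAO charges.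

Now walk the path from the reactant end. What to look at is the pair of gaps between the two molecules, N7 to C2 and N4 to C9, and the energy that goes with them. At 26% of the stretch of the path in which the bonds change the electronic energy at B3LYP-D3(BJ)/def2-SVP in the gas phase is 9.4 kcal/mol above the complex of the two partners, with N7-C2 at 2.43 Å (bond order 0.14), N4-C9 at 2.28 Å (0.18).

Next thing to find is the saddle point, the top of the climb. The transition state comes at 44% of the stretch of the path in which the bonds change. For the height of this saddle point the calculation finds a barrier of 11.7 kcal/mol in electronic energy above the complex of the two partners at B3LYP-D3(BJ)/def2-SVP in the gas phase. Beside it stands a barrier of 14.0 kcal/mol in electronic energy above the complex of the two partners at ωB97M-V/def2-TZVP//B3LYP-D3(BJ)/def2-SVP in the gas phase.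

How does that saddle point sit against the bond changes? Judged by how far the bond changes have come, the transition state is early. And the shape of the whole profile? The path runs in one stage.

Now the two new bonds, each taken by its own midpoint. N7-C2 is half changed at 64% of the stretch of the path in which the bonds change. N4-C9 is half changed at 54% of that stretch.

Next stop on the stretch, with the same two distances and their bond orders in view. At 99% of the stretch of the path in which the bonds change the electronic energy at B3LYP-D3(BJ)/def2-SVP in the gas phase is 31.9 kcal/mol below the complex of the two partners, with N7-C2 at 1.56 Å (bond order 0.97), N4-C9 at 1.44 Å (1.06). The point at 99% of that stretch is not the path's end: its energy stands 17.3 kcal/mol above the minimum at the product end of the path. The step has a reaction energy in electronic energy between the minima at the two ends of the path at B3LYP-D3(BJ)/def2-SVP in the gas phase that comes to -49.2 kcal/mol.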